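`CC(C)(C)[C@:10](C)([C:4](=[O:1])[O-:3])[N+:8](=[O:2])[O-:6]`

Same core in both: C10 carries a methyl group, the carboxylate carbon C4 and the nitro nitrogen N8. Here it is drawn for the tert-butyl member: `CC(C)(C)[C@:10](C)([C:4](=[O:1])[O-:3])[N+:8](=[O:2])[O-:6]>>CC(C)(C)[C:10](C)=[N+:8]([O-:2])[O-:6].[C:4](=[O:1])=[O:3]`. Reading it left to right, C4-C10 breaks and C4 leaves with O1 and O3 as carbon dioxide. O3-C4 rises to a double bond, and so does C10-N8, while O2-N8 drops to a single bond.

The one thing that differs is the fourth group on C10: tert-butyl in `CC(C)(C)[C@:10](C)([C:4](=[O:1])[O-:3])[N+:8](=[O:2])[O-:6]`, 4-pyridyl in `C[C@:10]([C:4](=[O:1])[O-:3])(c1ccncc1)[N+:8](=O)[O-]`. That group sits directly on a reacting atom, the one that loses its bond to C4 and ends up doubly bonded to N8. The 4-pyridyl group is a six-membered ring with one nitrogen. The tert-butyl group is one carbon bearing three methyl groups.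

Open questions for this pair. How high is the barrier in each member? How long is C4-C10 at each transition state? What charge sits on C10 and on C4 there? Where does each step end?

For all the energies here, the convention is this: the setting, unless another is named: electronic energy, ωB97M-V/def2-TZVP//B3LYP-D3(BJ)/ma-def2-SVP (with p functions on hydrogen), a conductor-like polarizable continuum model of water, with a barrier measured from the reactant at its lowest located minimum; the geometries were optimised in that medium too. On the height, from the 4-pyridyl member to the tert-butyl member the barrier in electronic energy above the reactant at its lowest located minimum at ωB97M-V/def2-TZVP//B3LYP-D3(BJ)/ma-def2-SVP (with p functions on hydrogen) in a conductor-like polarizable continuum model of water goes up by 5.0 kcal/mol, from 14.8 kcal/mol to 19.8 kcal/mol.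

Next, the saddle points themselves. By bond order is meant the Wiberg bond order in the IAO basis, by charge the IAO charge, at B3LYP-D3(BJ)/ma-def2-SVP (with p functions on hydrogen). The transition state is late in both members. The group sits on C10, and C10 loses C4-C10. That bond is the one to look at now. C4-C10 at the transition state of the 4-pyridyl member, 2.14 Å, is shorter than that bond at the transition state of the tert-butyl member, 2.33 Å.

Then the charge on the atom that bears the group. The charge on C10 at the transition state of the 4-pyridyl member, -0.06 e, and that at the transition state of the tert-butyl member, -0.07 e, are about the same. For C4, the optimised structures show 0.60 e on C4 at the transition state of the 4-pyridyl member and 0.62 e on C4 at the transition state of the tert-butyl member.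

The last stop on the path is the pair of separate products, carbon dioxide and the remaining anion. The reaction energy in electronic energy between the separate, relaxed molecules of the two sides at ωB97M-V/def2-TZVP//B3LYP-D3(BJ)/ma-def2-SVP (with p functions on hydrogen) in a conductor-like polarizable continuum model of water for the tert-butyl member, 15.2 kcal/mol, is higher than that for the 4-pyridyl member, 8.3 kcal/mol.

The two barriers once again, now with the energies of the geometry optimisation: the barrier in electronic energy above the reactant at its lowest located minimum at B3LYP-D3(BJ)/ma-def2-SVP (with p functions on hydrogen) in a conductor-like polarizable continuum model of water for the 4-pyridyl member, 10.0 kcal/mol, is lower than that for the tert-butyl member, 15.2 kcal/mol.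

Does the C4-C10 distance at the transition state go along with the barrier here?

In this pair the lower barrier in electronic energy above the reactant at its lowest located minimum at ωB97M-V/def2-TZVP//B3LYP-D3(BJ)/ma-def2-SVP (with p functions on hydrogen) in a conductor-like polarizable continuum model of water goes with the shorter C4-C10 distance at the transition state.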